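I start with the drawing. One molecule is `CC(C)(C)/[CH:8]=[N+:4](/C)[O-:6]`. C8 carries a tert-butyl group and one hydrogen, and it is double-bonded to N4. N4 carries a methyl group and O6. The formal positive charge sits on N4, the formal negative charge on O6. The other molecule is `CO[C:5]#[CH:9]`. C5 carries a methoxy group. C9 carries only a hydrogen. A triple bond joins the two carbons.

So each molecule offers two reacting ends, and I see two ways to line them up. I write both down before any number. The substituted carbon at carbon path is `CC(C)(C)/[CH:8]=[N+:4](/C)[O-:6].CO[C:5]#[CH:9]>>CO[C:5]1=[CH:9][O:6][N:4](C)[C@H:8]1C(C)(C)C`. Here C8-C5 forms and O6-C9 forms. The substituted carbon at oxygen path is `CC(C)(C)/[CH:8]=[N+:4](/C)[O-:6].CO[C:5]#[CH:9]>>CO[C:5]1=[CH:9][C@@H:8](C(C)(C)C)[N:4](C)[O:6]1`. Here C8-C9 forms and O6-C5 forms. Each product is a ring of five atoms: C5, C9, O6, N4 and C8. The tert-butyl group stays on C8 in both. In both, C8-N4 drops to a single bond and C5-C9 drops to a double bond. The products differ in the neighbours of C5. In one, C5 is bonded to C8. In the other, C5 carries the methoxy oxygen and O6 as well.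

What would one expect from the structures alone? The forecaster reasoned that the oxygen lone pair of the methoxy group would push electron density toward C9. C9 should then be the nucleophilic end of the triple bond. The forecaster judged that C8 would be the electrophilic end of the other molecule and O6 the nucleophilic one. Matching these ends would put C9 onto C8 and C5 onto O6. The forecaster argued that bonding C8 to C5 would make two substituted ends meet. The bare C9 would avoid that, and the methoxy group would then approach the small O6. The forecaster expected that the substituted carbon at oxygen path would have the lower barrier, and that the gap would be clear.

I need a common zero now. The setting, unless another is named: electronic energy, ωB97M-V/def2-TZVP//B3LYP-D3(BJ)/def2-SVP, the gas phase, with a barrier measured from the separated molecules. Concerning the two barriers, the blind forecast that the substituted carbon at oxygen path would have the lower barrier holds: the barrier in electronic energy above the separated molecules at ωB97M-V/def2-TZVP//B3LYP-D3(BJ)/def2-SVP in the gas phase on the substituted carbon at oxygen path, 13.9 kcal/mol, is lower than that on the substituted carbon at carbon path, 17.0 kcal/mol. The blind forecast of 4.0 kcal/mol for the gap by which the substituted carbon at oxygen path would lie below the other, both barriers taken in electronic energy above the separated molecules at ωB97M-V/def2-TZVP//B3LYP-D3(BJ)/def2-SVP in the gas phase, came out 0.9 kcal/mol too large, which counts as a hit.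

Next I go to each saddle point. On the substituted carbon at carbon path the reacting atoms form a ring of five atoms. The optimised structure has 2.17 Å for C8-C5 and 2.26 Å for O6-C9 at the transition state of the substituted carbon at carbon path. On the substituted carbon at oxygen path the reacting atoms also form a ring of five atoms. There I find 2.19 Å for C8-C9 and 2.35 Å for O6-C5 at the transition state of the substituted carbon at oxygen path.

Now I commit to the verdict. The substituted carbon at oxygen path is favoured over the substituted carbon at carbon path, of the paths computed. In numbers, the barrier in electronic energy above the separated molecules at ωB97M-V/def2-TZVP//B3LYP-D3(BJ)/def2-SVP in the gas phase of the substituted carbon at oxygen path lies 3.1 kcal/mol below that of the substituted carbon at carbon path.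

What sets the two saddle points apart? I begin with how far the new bonds have come. By bond order is meant the Wiberg bond order in the IAO basis, at B3LYP-D3(BJ)/def2-SVP. The mean share of their change in bond order that the two forming bonds have made at the transition state of the substituted carbon at carbon path, 30%, and that at the transition state of the substituted carbon at oxygen path, 26%, are about the same. For the place on the path, the transition state is early in both paths. Next I ask about the balance between the two forming bonds. The synchronicity at the transition state of the substituted carbon at carbon path, 0.89, is larger than that at the transition state of the substituted carbon at oxygen path, 0.78.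

Then I turn to the two products, each reached from the same pair of molecules. The reaction energy in electronic energy between the separate, relaxed molecules of the two sides at ωB97M-V/def2-TZVP//B3LYP-D3(BJ)/def2-SVP in the gas phase on the substituted carbon at carbon path, -55.5 kcal/mol, is higher than that on the substituted carbon at oxygen path, -63.6 kcal/mol.

One more comparison of barriers remains. The barrier in electronic energy above the separated molecules at B3LYP-D3(BJ)/def2-SVP in the gas phase on the substituted carbon at oxygen path, 8.4 kcal/mol, is lower than that on the substituted carbon at carbon path, 11.8 kcal/mol.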